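As drawn in `C[Si](C)(C)[N:8]=[N+:2]=[N-:6].COC[C:7]#[CH:1]>>COC[c:7]1[n:6][n:2][n:8]([Si](C)(C)C)[cH:1]1`, the reacting nitrogen N8 carries a trimethylsilyl group, its silicon atom bearing three methyl groups. N2, the central nitrogen of the azide, carries a formal positive charge and no substituent, and the terminal nitrogen N6 carries a formal negative charge and no substituent either. On the alkyne, C1 is the terminal carbon and bears a hydrogen atom, while C7 bears a methoxymethyl group: a methylene carbon is bonded to C7, and that methylene is joined to an ether oxygen, which carries a methyl group. As drawn, from left to right, this step is a 1,3-dipolar cycloaddition of an azide to an alkyne. Two new bonds join the partners. N8-C1 forms between the silylated nitrogen and the terminal alkyne carbon, and N6-C7 forms between the unsubstituted end of the azide and the carbon that bears the methoxymethyl group. Both form in the same step. N8-N2 and N2-N6 are drawn double in the azide, and C1-C7 is drawn triple in the alkyne. These three connections remain in the product, and the change in each of them is one of bond order, which goes down between the two ends of the step. At the saddle point, the reacting atoms N8, N2, N6, C7 and C1 form a ring of five atoms. The product contains a five-membered ring of three nitrogens and two carbons, in the sequence N8, N2, N6, C7, C1. The trimethylsilyl group stays on N8, now a ring nitrogen bonded to N2 and C1. The methoxymethyl group stays on C7, now bonded to N6 and C1. C1 keeps its hydrogen atom and lies between N8 and C7 in the ring. N2 and N6 remain without substituents, and the drawn product carries no formal charges. Every atom of the two reactants appears in the product, which is a single molecule.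

Energies are electronic, at B3LYP-D3(BJ)/def2-SVP in the gas phase, counted from the complex of the two partners; how far a bond has come means the share made of its change in Wiberg bond order between the path's two ends. The step has a barrier of 23.6 kcal/mol and a reaction energy of -60.3 kcal/mol. The saddle point has N8-C1 at 2.14 Å (bond order 0.31) and N6-C7 at 2.17 Å (bond order 0.30). 24%: so far, on the mean, the two forming bonds have come at the saddle point; over 145 steps of the class, computed alike, the median is 22%, and the middle eight tenths run from 21% to 24%: this step lies at the upper edge of that span, within a point of its end. Of these steps the half with a reaction energy of -66.6 kcal/mol or under has its saddle points at a median of 21%, the other half at 22%: within a point of each other: in this class the two halves do not part; this step is of the less downhill half. Its class beside two others computed alike, in the order of their median reaction energies; each gives that median and the median of how far the bonds have come at the saddle points: this step's own class, 145 steps: -66.6 kcal/mol, 22%; 614 steps of the kind a hetero-Diels-Alder reaction of a diene with a heterodienophile: -15.4 kcal/mol, 43%; 42 steps of the kind a Chugaev elimination: +2.6 kcal/mol, 45%. Within 2 points of the median of this step's class: there lie eight of ten or more of its steps, and so much a next step of the class has to allow for.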